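`C[SiH:2](C)[CH2:5]/[CH:7]=[CH:3]/F>>C[SiH:2](C)[C@H:3](F)[CH:7]=[CH2:5]`

`CC(C)(C)/[CH:3]=[CH:7]/[CH2:5][SiH:2](C)C>>CC(C)(C)[C@H:3]([SiH:2](C)C)[CH:7]=[CH2:5]`

The two reactions shown share their class: either one, taken from left to right as drawn, is a 1,3-silyl shift of an allylsilane.

One group separates the two reactions: the fluoro member has a fluorine atom on C3, and the tert-butyl member has a tert-butyl group on that carbon. On the left-hand side of each reaction stands a linear allylsilane. Its dimethylsilyl group is attached through Si2 to the methylene carbon C5, C5 is attached to C7, and a double bond joins C7 to C3. On the right-hand side stands a branched isomer with a terminal alkene. Here C3 carries the dimethylsilyl group, the changed group and one hydrogen, and it is drawn as a stereocentre. The new bond on the right-hand side is Si2-C3, and Si2-C5 is lost, in both members. Along the carbon chain, C5-C7 rises to a double bond and C7-C3 drops to a single bond. The changed group sits directly on C3, an atom whose bonds change, on both sides. On the left-hand side C3 is an alkene carbon, and on the right-hand side it is the carbon bonded to silicon.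

The level B3LYP-D3(BJ)/def2-SVP and electronic energy are common to the four reaction energies; the structures of reactants and products were optimised once, in the gas phase, and both media use them; either member's reaction energy is a difference between the reactant and the product, each at its lowest located minimum: right-hand side less left-hand side; lower means more negative or less positive, and a lower member is named only where the two differ by more than 1.0 kcal/mol.

The fluoro member's reaction energy in the gas phase amounts to 5.7 kcal/mol, the tert-butyl member's to 4.2 kcal/mol, so that the tert-butyl member lies 1.5 kcal/mol lower.

In a conductor-like polarizable continuum model of acetonitrile, 5.2 kcal/mol is computed as the reaction energy of the fluoro member, 4.2 kcal/mol as that of the tert-butyl member; with a difference of 1.0 kcal/mol no lower member is named.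

The difference, the tert-butyl member's reaction energy less the fluoro member's, is what a formal exchange would cost or give: the tert-butyl member's reaction forwards together with the fluoro member's backwards.

As the medium changes, the fluoro member's reaction energy shifts by -0.5 kcal/mol, the tert-butyl member's by 0.0 kcal/mol; the difference reads -1.5 kcal/mol in the gas phase and -1.0 kcal/mol in the conductor-like model of acetonitrile and so changes by 0.5 kcal/mol.

For this class the count runs over 241 pairs, which draw on 183 reactions: a reaction energy shifts by 0.1 kcal/mol in the median, a difference by 0.2 kcal/mol (sizes only); eight in ten differences change by 0.5 kcal/mol at most; a lower member can be named in the gas phase in 133 pairs: in the conductor-like model of acetonitrile the same member is lower in 122, the other in none, and the call is too close in 11; that count includes this pair.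

Looking ahead to the next pair of this class, the difference in the conductor-like model of acetonitrile can be put equal to the one in the gas phase, a rule that is off by 0.5 kcal/mol or less eight times out of ten; of the 133 ranked pairs the ranking survives in 122; here the difference is no steadier than a single reaction energy, whose median shift is 0.1 kcal/mol against 0.2 kcal/mol; what is measured is the change of medium, not the error of the continuum model.

For this pair the rule is off by 0.5 kcal/mol, a miss within the 0.5 kcal/mol that covers eight pairs in ten; the ranking that can be given in the gas phase, with the tert-butyl member lower, is too close to call in the conductor-like model of acetonitrile.

How often such an estimate holds was counted on some computed cases of the class; for further cases it may hold less often.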